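What can be read off the structures as drawn, the groups on and next to the reacting atoms, is the place to begin: `Fc1ccccc1[C:3]([CH:1]=[C:7]=[O:10])=[O:4].C1C[C:6](=[O:2])C1>>Fc1ccccc1[C:3]1=[CH:1][C:7](=[O:10])[O:2][C:6]2(CCC2)[O:4]1`. The left-hand partner is `Fc1ccccc1[C:3]([CH:1]=[C:7]=[O:10])=[O:4]`. Its carbonyl carbon C3 carries O4, is joined to C1, and bears a benzene ring as its remaining group; that ring has fluorine on the carbon ortho to the point of attachment. C1 stands between C3 and C7 and bears one hydrogen. C7 is the ketene carbon, joined to C1 on one side and to O10 on the other. The right-hand partner is cyclobutanone, `C1C[C:6](=[O:2])C1`. Its carbonyl carbon C6 carries O2 and belongs to a four-membered carbon ring, with a methylene group on each side. The step drawn here, read from left to right, is a [4+2] cycloaddition of an alpha-oxoketene with a carbonyl compound to a 1,3-dioxin-4-one.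

The atoms can be followed across the arrow. The oxoketene supplies the chain O4, C3, C1, C7, and the two ends of that chain are the atoms that take on new bonds. Cyclobutanone supplies the pair C6 and O2. Two bonds form, both between carbon and oxygen: O4-C6 is a new bond, and C7-O2 is a new bond. No bond breaks outright as drawn; the other changes in the drawing are changes of order. C3-C1 rises to a double bond. O4-C3 drops to a single bond. C1-C7 drops to a single bond, and C6-O2 drops to a single bond.

The product is `Fc1ccccc1[C:3]1=[CH:1][C:7](=[O:10])[O:2][C:6]2(CCC2)[O:4]1`. It has a six-membered ring whose atoms run C3, C1, C7, O2, C6, O4 and back to C3. C3 still bears the fluorinated benzene ring, and C1 still bears its hydrogen. C7 carries O10 outside the ring. C6 is now a spiro centre: it is shared by the new ring and the four-membered carbon ring, and it bears O2, O4 and its two methylene groups. The drawings fix these connections at the two ends of the path and say nothing of the points between them. How far have O4-C6 and C7-O2 come at the saddle point of this step?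

A bond's progress is the share made of its change in Wiberg bond order from end to end of the path; the energies, electronic, in the gas phase, at B3LYP-D3(BJ)/def2-SVP, count from the complex of the two partners. 7.4 kcal/mol up to the saddle point, -20.9 kcal/mol from end to end of the path. The saddle point has O4-C6 at 2.22 Å (bond order 0.15) and C7-O2 at 1.91 Å (bond order 0.33). The 91 steps of its class, computed alike, have a median of 24% for how far the two forming bonds have come at the saddle point, and eight of ten lie between 21% and 31%; here it is 24% on the mean: this step lies inside that span. Of these steps the half with a reaction energy of -23.1 kcal/mol or under has its saddle points at a median of 23%, the other half at 27%: in this class the bonds have come less far at the saddle points of the more downhill steps; this step is of the less downhill half. Three classes, computed alike and ordered by their median reaction energies, each with that median and, behind it, the median of how far the bonds have come at its saddle points: 168 steps of the kind a 1,3-dipolar cycloaddition of a nitrile ylide to an alkene: -61.8 kcal/mol, 23%; this step's own class, 91 steps: -23.1 kcal/mol, 24%; 61 steps of the kind a Chugaev elimination: +3.3 kcal/mol, 45%. A next step of this step's class has 7 points to allow for around the class's median: eight of ten or more of its steps keep within that; less far the more downhill that next step is. At the more reliable ωB97M-V/def2-TZVP the median reaction energy for the 1,3-dipolar cycloaddition of a nitrile ylide to an alkene would be about -70 kcal/mol in place of -61.8 kcal/mol.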